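I begin with the drawing. Two dienes, one partner. The chloro member starts from `[CH2:2]=[CH:7]/[CH:5]=[CH:1]\Cl`, the methoxy member from `[CH2:2]=[CH:7]/[CH:5]=[CH:1]\OC`. In each, the group stands on C1, an end carbon of the diene. The other end, C2, is a bare methylene. C5 and C7 are the two inner carbons, each with one hydrogen. The partner is `N#C/[CH:9]=[CH:3]/Cl`, the same in both members. Its C9 bears the cyano group and its C3 bears a chlorine.

Now the bonds. C1-C9 forms. C2-C3 forms. C7-C5 rises to a double bond. C2-C7 drops to a single bond. C5-C1 drops to a single bond. C3-C9 drops to a single bond. The product is a six-membered ring. The varied group sits directly on an atom that gains a bond.

What would one look for from the structures alone? The forecaster reasoned that the oxygen lone pair of the methoxy group would raise the diene's highest occupied orbital. It thought chlorine would be a weak pi donor and an inductive acceptor. It also thought chlorine would do little to that orbital. The forecaster reasoned that the frontier gap to the cyano-bearing partner would narrow for the methoxy diene. It expected the barrier of the methoxy member to be the lower one. It guessed a size for the gap between the two barriers as well.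

The level is ωB97M-V/def2-TZVP//B3LYP-D3(BJ)/def2-SVP in the gas phase and the energies are given in electronic energy, unless something else is named; a barrier is counted from the separated molecules. On the order of the two members, the blind forecast that the methoxy member would have the lower barrier holds: the barrier in electronic energy above the separated molecules at ωB97M-V/def2-TZVP//B3LYP-D3(BJ)/def2-SVP in the gas phase for the methoxy member, 20.9 kcal/mol, is lower than that for the chloro member, 26.3 kcal/mol. The blind forecast of 4.0 kcal/mol for the gap by which the methoxy member would lie below the other, both barriers taken in electronic energy above the separated molecules at ωB97M-V/def2-TZVP//B3LYP-D3(BJ)/def2-SVP in the gas phase, came out 1.4 kcal/mol too small, which counts as a hit. I carry the gap forward: the barrier in electronic energy above the separated molecules at ωB97M-V/def2-TZVP//B3LYP-D3(BJ)/def2-SVP in the gas phase of the chloro member lies 5.4 kcal/mol above that of the methoxy member. The calculation also holds a second pair of barriers: the barrier in electronic energy above the separated molecules at B3LYP-D3(BJ)/def2-SVP in the gas phase for the methoxy member, 13.7 kcal/mol, is lower than that for the chloro member, 19.3 kcal/mol.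

Where does the step end? In the computed energies, the reaction energy in electronic energy between the separate, relaxed molecules of the two sides at ωB97M-V/def2-TZVP//B3LYP-D3(BJ)/def2-SVP in the gas phase for the methoxy member, -44.9 kcal/mol, is higher than that for the chloro member, -46.4 kcal/mol.

Now I look inside each transition state. By bond order is meant the Wiberg bond order in the IAO basis, by charge the IAO charge, at B3LYP-D3(BJ)/def2-SVP. The transition state is early in both members.

Then I ask about C1-C9, the new bond at the carbon that carries the group. The two members are about the same in the share of its change in bond order that C1-C9 has made, the charge on C2 and the charge on C3, all at the transition state. The other new bond is C2-C3, at the bare methylene end. The share of its change in bond order that C2-C3 has made at the transition state of the chloro member, 40%, is smaller than that at the transition state of the methoxy member, 46%.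

I turn to C1 itself, where the group sits. The charge on C1 at the transition state of the methoxy member, 0.11 e, is more positive than that at the transition state of the chloro member, -0.12 e. Across from it stands C9, with the cyano group. The charge on C9 at the transition state of the chloro member, -0.20 e, is more positive than that at the transition state of the methoxy member, -0.24 e.

Does the barrier go along with the charge on C9 at the transition state?

In this pair the lower barrier in electronic energy above the separated molecules at ωB97M-V/def2-TZVP//B3LYP-D3(BJ)/def2-SVP in the gas phase goes with the more negative charge on C9 at the transition state.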